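`C[C:1]#[N+:5][O-:8].C/[N:4]=[CH:7]/CC(F)F>>C[C:1]1=[N:5][O:8][C@H:7](CC(F)F)[N:4]1C`

`C[C:1]#[N+:5][O-:8].C/[N:4]=[CH:7]/CC(F)(F)F>>C[C:1]1=[N:5][O:8][C@@H:7](CC(F)(F)F)[N:4]1C`

Taken from left to right as drawn, the one reaction is a 1,3-dipolar cycloaddition of a nitrile oxide to an imine and so is the other.

One group differs between the two: the difluoromethyl member has a difluoromethyl group where the trifluoromethyl member has a trifluoromethyl group, a hydrogen on that carbon swapped for a fluorine. The left-hand side of each reaction is two separate molecules. One is the same in both, the nitrile oxide, with C1 triply bonded to N5, a positive formal charge on N5 and a negative one on O8. The other is the imine, with a double bond between N4 and C7, a methyl group on N4 and a methylene carbon on C7. The right-hand side is one molecule, a five-membered ring running C1, N5, O8, C7, N4, with no formal charges left. It has two bonds that the left-hand side lacks: C1-N4 forms and O8-C7 forms. No bonded atom pair comes apart. C1-N5 drops to a double bond, and N4-C7 drops to a single bond. On both sides the changed group is bonded to the methylene carbon, and that carbon is bonded to C7. The group stands further off from the atoms whose bonds change, with that one carbon between it and C7.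

A reaction energy is, for both members, the difference between the separate, relaxed molecules of the two sides, left-hand side subtracted from right-hand side; the reaction energies compared are electronic ones, from the single level B3LYP-D3(BJ)/def2-SVP; which member has the lower, that is the more negative, reaction energy is said only for differences above 1.0 kcal/mol; the same structures, those optimised in the gas phase, are used in both media.

The reaction energies in the gas phase are -43.1 kcal/mol (the difluoromethyl member) and -41.1 kcal/mol (the trifluoromethyl member): a difference of 2.0 kcal/mol, and the difluoromethyl member lies lower.

For the reaction energy in a conductor-like polarizable continuum model of acetonitrile the calculation returns -42.4 kcal/mol for the difluoromethyl member and -39.9 kcal/mol for the trifluoromethyl member; the two differ by 2.5 kcal/mol, with the difluoromethyl member the lower.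

Subtracting the difluoromethyl member's reaction energy from the trifluoromethyl member's gives the energy of a formal exchange: the trifluoromethyl member's reaction forwards, the difluoromethyl member's backwards.

Between the gas phase and the conductor-like model of acetonitrile the shifts in reaction energy are +0.7 kcal/mol for the difluoromethyl member, +1.2 kcal/mol for the trifluoromethyl member: the difference goes from +2.0 kcal/mol to +2.5 kcal/mol, a change of 0.5 kcal/mol.

From 66 reactions of this class 79 pairs were formed and counted: by size, reaction energies shift by 0.7 kcal/mol in the median and differences change by 0.8 kcal/mol; eight in ten differences change by no more than 1.4 kcal/mol; a lower member is named in the gas phase in 66 pairs; in the conductor-like model of acetonitrile that member stays lower in 65, gives way in none, and the call is too close in 1; that count includes this pair.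

If the pair is a new one of this class, estimate the difference in the conductor-like model of acetonitrile by the one in the gas phase; eight times out of ten the two lie within 1.4 kcal/mol; the lower member stays the lower in 65 of 66 pairs that can be ranked; in this class one reaction energy alone shifts no more than a difference changes: 0.7 kcal/mol against 0.8 kcal/mol in the median; the 1.4 kcal/mol reflects how the differences scatter, not how accurate the continuum model is.

The rule, applied to this pair, misses by 0.5 kcal/mol, within the 1.4 kcal/mol allowed; the difluoromethyl member stays the lower member, in the gas phase and in the conductor-like model of acetonitrile.

How often such an estimate holds was counted on some computed cases of the class; for further cases it may hold less often.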